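Student: How high is the barrier for moving the ring methylene across the double bond of `CC1=C(N)COC1`, and what does the transition state look like?

Tutor: Let us begin where a forecaster began who saw only the two drawings. The forecaster thought at once of a shift of a saturated ring carbon from one neighbour to the next. I will lay out the structures, retell that reasoning, and then take the calculation one item at a time.

The labelled reaction is `C[C:5]1=[C:1]([NH2:4])[CH2:6]OC1>>C[C:5]1([C-:1]=[NH2+:4])CO[CH2:6]1`. In the reactant a five-membered ring holds one oxygen and a double bond between C1 and C5. C1 bears the amino nitrogen N4, and C5 bears the methyl group. C6 is the methylene joined to C1 and to the ring oxygen. In the step C6-C1 breaks and C6-C5 forms. The ring therefore contracts to four members, and C1 ends up outside it, drawn with a formal negative charge and a double bond to a positively charged N4. C1, C5 and C6 make up the three-membered ring of reacting atoms at the saddle point.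

Now the forecast. The forecaster reasoned that nothing in this change would be favourable, since a small ring would be built and the amino-substituted double bond would be given up. It thought that only the amino lone pair could help the carbon left behind. The product was expected to lie high above the reactant, and the barrier was expected to exceed that gap by the cost of the bridged arrangement. The forecaster inferred that the transition state should look like the product, so that C6 would have largely left C1. It reasoned that the two partial bonds of a bridged shift should stay close in length, and it expected the breaking one to be the more stretched.

Geometry comes before energy. For reference, the calculation gives C6-C1 measuring 1.51 Å at the reactant end of the path, and the new bond ends as C6-C5 measuring 1.56 Å at the product end of the path. At the saddle point the calculation gives C6-C5 measuring 1.91 Å at the transition state. On this forming bond: the forecast of 1.95 Å for C6-C5 is 0.04 Å longer than the calculated value and counts as a hit. The departing bond appears as C6-C1 measuring 2.01 Å. On this breaking bond: the forecast of 2.20 Å for C6-C1 is 0.19 Å longer than the calculated value.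

Lengths alone are a coarse gauge of how far the change has come, and bond orders serve as a second one. A word on terms: by bond order is meant the Wiberg bond order in the IAO basis, by charge the IAO charge, at B3LYP-D3(BJ)/def2-SVP. The calculation finds C6-C5 with a bond order of 0.53 at the transition state and C6-C1 with a bond order of 0.38. The two bonds that flank the shift can be read the same way, with C1-N4 with a bond order of 1.37 and C1-C5 with a bond order of 1.34. Expressed as progress, the two forming and breaking bonds have made 60% of their change in bond order on average. As for the course of the reaction, the path runs in one stage. On the position of the saddle point: the blind forecast that the transition state would be late does not hold: the saddle point is central.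

That leaves your question about the height. The convention is this: what follows is electronic energy at ωB97M-V/def2-TZVP on geometries from B3LYP-D3(BJ)/def2-SVP in the gas phase wherever nothing else is named, with each barrier counted from the minimum at the reactant end of the path. Between its two ends the calculation gives the step a 53.1 kcal/mol reaction energy in electronic energy between the minima at the two ends of the path at ωB97M-V/def2-TZVP//B3LYP-D3(BJ)/def2-SVP in the gas phase. Two other functionals were applied to the same geometries. One gives a barrier of 83.2 kcal/mol in electronic energy above the minimum at the reactant end of the path at B3LYP-D3(BJ)/def2-SVP in the gas phase. The other gives a barrier of 82.4 kcal/mol in electronic energy above the minimum at the reactant end of the path at M06-2X/def2-TZVP//B3LYP-D3(BJ)/def2-SVP in the gas phase. The reference calculation gives a barrier of 81.1 kcal/mol in electronic energy above the minimum at the reactant end of the path at ωB97M-V/def2-TZVP//B3LYP-D3(BJ)/def2-SVP in the gas phase. On the barrier: the blind forecast of 75.0 kcal/mol for the barrier in electronic energy above the minimum at the reactant end of the path at ωB97M-V/def2-TZVP//B3LYP-D3(BJ)/def2-SVP in the gas phase lies 6.1 kcal/mol under the calculated value.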